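Start with what sits at the reacting atoms in this reaction: `C[n:3]1[n:9][c:4](-c2ccccc2F)[o:1][c:5]1=O>>C[N-:3][N+:9]#[C:4]c1ccccc1F.O=[C:5]=[O:1]`. N3 carries a methyl group, C4 carries a fluorophenyl ring with its fluorine ortho to the point of attachment, and C5 carries an exocyclic oxygen through a double bond. The step drawn here, read from left to right, is a loss of carbon dioxide from a 1,3,4-oxadiazol-2(3H)-one to a nitrile imine.

What is the molecule on the left? The reactant `C[n:3]1[n:9][c:4](-c2ccccc2F)[o:1][c:5]1=O` is a five-membered ring. Its ring atoms run N3, N9, C4, O1, C5 and back to N3. What stands on the right? You find two separate molecules: the nitrile imine `C[N-][N+]#Cc1ccccc1F` and carbon dioxide `O=C=O`.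

Which bonds are gone? C4-O1 breaks and N3-C5 breaks, and the ring opens. Which bonds are new? No two atoms that are unbonded in the reactant become bonded in the products. C5-O1 rises to a double bond, and C5 now has two double bonds to oxygen. Drawn as a double bond in the ring, C4-N9 is a triple bond in the nitrile imine. What about formal charges? The reactant has none as drawn, whereas N9 bears a positive formal charge and N3 a negative one.

One set of geometries, optimised at B3LYP-D3(BJ)/def2-SVP, serves both levels; electronic energies in the gas phase are used throughout; a reaction energy is the difference between the separate, relaxed molecules of the two sides. From B3LYP-D3(BJ)/def2-SVP to ωB97M-V/def2-TZVP this step's reaction energy goes from 48.1 kcal/mol to 51.9 kcal/mol; that is a shift of +3.8 kcal/mol. Within the class, over 111 counted steps, the same change of level shifts the reaction energy by +4.0 kcal/mol in the median, by +3.3 kcal/mol to +4.9 kcal/mol in eight of ten; among those counted, this step lies inside that span. As to a further step of the class, its reaction energy at B3LYP-D3(BJ)/def2-SVP plus 4.0 kcal/mol stands for the one at ωB97M-V/def2-TZVP, give or take 0.9 kcal/mol (how far that span reaches from its median); the margin tells how well the one level can stand in for the other in this class, not how accurate either is. This step by the rule: 48.1 kcal/mol plus 4.0 kcal/mol comes to 52.1 kcal/mol; at ωB97M-V/def2-TZVP the calculation gives 51.9 kcal/mol; the two values lie 0.2 kcal/mol apart, inside the margin.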